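Start with what sits on the reacting atoms. The diene is `COC(=O)[C:3]([C:9](C)=[CH2:8])=[CH2:2]`, and its two open ends, C2 and C8, are methylene carbons. C2 is joined to C3, and C3 carries the ester group. C8 is joined to C9, and C9 carries a methyl group. C3 and C9 are bonded to each other, so C2, C3, C9 and C8 form one chain of four carbons with two double bonds. The partner is the aldehyde `c1coc([CH:7]=[O:4])n1`. Its carbon C7 stands directly on the oxazole ring, at the position between the ring oxygen and the ring nitrogen, and carries the double bond to O4. The four diene carbons and the two carbonyl atoms close into a six-membered ring that holds one oxygen.

The fork lies in which end of the diene meets which end of the carbonyl. Path 2 runs `COC(=O)[C:3]([C:9](C)=[CH2:8])=[CH2:2].c1coc([CH:7]=[O:4])n1>>COC(=O)[C:3]1=[C:9](C)[CH2:8][C@@H:7](c2ncco2)[O:4][CH2:2]1`: C8-C7 forms, C2-O4 forms, and path 1 makes the same two bonds. Path 4 runs `COC(=O)[C:3]([C:9](C)=[CH2:8])=[CH2:2].c1coc([CH:7]=[O:4])n1>>COC(=O)[C:3]1=[C:9](C)[CH2:8][O:4][C@@H:7](c2ncco2)[CH2:2]1`: C2-C7 forms, C8-O4 forms, and path 3 makes the same two bonds. In each path C3-C9 rises to a double bond, C2-C3 drops to a single bond, C8-C9 drops to a single bond, and C7-O4 drops to a single bond. Within each pair the two computed products are mirror images, but the configuration at C7 is arbitrary, as each path gives both enantiomers. Paths 1 and 3 pass through an endo transition state and paths 2 and 4 through an exo one, and in each the reacting atoms form a ring of six.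

From the structures alone, one would expect the polarity of the two partners to choose the pairing. The forecaster reasoned that C7 would be the electrophilic end of the aldehyde and O4 its nucleophilic end. The forecaster reasoned that the methyl group on C9 would make C8 the most nucleophilic diene carbon, and that the ester group on C3 would leave C2 the more electrophilic end. Paths 1 and 2 should then suit both partners. Paths 3 and 4 would pair C7 with C2 and O4 with C8, a mismatch that should weigh on the barrier. The forecaster thought that the flat oxazole ring would gain contact with the diene in the endo arrangement. Within each pair the forecaster expected that the endo path would stay below the exo path, by a margin smaller than the gap between the pairs.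

Now the energies: unless something else is named, barriers are counted from the separated molecules and given in electronic energy, in the gas phase, at ωB97M-V/def2-TZVP//B3LYP-D3(BJ)/def2-SVP. The blind forecast that the barriers would rise in the order path 1, path 2, path 3 and path 4 holds as far as the calculation tells them apart: in rising order of the barrier in electronic energy above the separated molecules at ωB97M-V/def2-TZVP//B3LYP-D3(BJ)/def2-SVP in the gas phase: path 1, 16.4 kcal/mol; path 2, 19.0 kcal/mol, and path 3, 19.9 kcal/mol, about the same; path 4, 22.8 kcal/mol.

Path 1 is favoured over path 2, of the paths computed. Between those two paths, the barrier in electronic energy above the separated molecules at ωB97M-V/def2-TZVP//B3LYP-D3(BJ)/def2-SVP in the gas phase of path 1 lies 2.6 kcal/mol below that of path 2. With path 3 in view, the barrier in electronic energy above the separated molecules at ωB97M-V/def2-TZVP//B3LYP-D3(BJ)/def2-SVP in the gas phase of path 3 lies 3.5 kcal/mol above that of path 1. For path 4, the barrier in electronic energy above the separated molecules at ωB97M-V/def2-TZVP//B3LYP-D3(BJ)/def2-SVP in the gas phase of path 1 lies 6.4 kcal/mol below that of path 4. The four paths show a range of 6.4 kcal/mol between the lowest and the highest value of the barrier in electronic energy above the separated molecules at ωB97M-V/def2-TZVP//B3LYP-D3(BJ)/def2-SVP in the gas phase in the series.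

Now the reaction energies. In rising order of the reaction energy in electronic energy between the separate, relaxed molecules of the two sides at ωB97M-V/def2-TZVP//B3LYP-D3(BJ)/def2-SVP in the gas phase: path 3, -33.5 kcal/mol, and path 4, -33.5 kcal/mol, and path 1, -33.2 kcal/mol, and path 2, -33.2 kcal/mol, about the same.

What do the four transition states look like? Bond orders are Wiberg bond orders in the IAO basis and charges are IAO charges, at B3LYP-D3(BJ)/def2-SVP. The transition state of path 1 is central, and the two forming bonds have made 41% of their change in bond order on average at the transition state of path 1. C2-O4 and C8-C7 are about equally far along at the transition state of path 1, with a synchronicity of 0.99 at the transition state of path 1. The transition state of path 2 is early, and the two forming bonds have made 40% of their change in bond order on average at the transition state of path 2. C2-O4 and C8-C7 are about equally far along at the transition state of path 2, with a synchronicity of 0.95 at the transition state of path 2. The transition state of path 3 is central, and the two forming bonds have made 41% of their change in bond order on average at the transition state of path 3. Path 3 shows a synchronicity of 0.94 at the transition state of path 3. The transition state of path 4 is central, and the two forming bonds have made 41% of their change in bond order on average at the transition state of path 4. Path 4 shows a synchronicity of 0.98 at the transition state of path 4.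

Now the two diene ends at the saddle point. Path 1 shows -0.29 e on C8 at the transition state of path 1 beside -0.10 e on C2. Path 2 shows -0.30 e on C8 at the transition state of path 2 beside -0.10 e on C2. Path 3 shows -0.27 e on C2 at the transition state of path 3 beside -0.13 e on C8. Path 4 shows -0.27 e on C2 at the transition state of path 4 beside -0.12 e on C8. On the carbonyl atoms, path 1 shows 0.15 e on C7 at the transition state of path 1 beside -0.42 e on O4. Path 4 shows 0.12 e on C7 at the transition state of path 4 beside -0.41 e on O4.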